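The first thought on seeing the structures goes to the five-membered ring on the left: `CO[c:9]1o[cH:1][cH:7][cH:5]1.CCC[CH:4]=[O:6]>>CCC[C@@H:4]1[C@@:9]2(OC)O[C@H:1]([CH:7]=[CH:5]2)[O:6]1`. The forecaster reasoned that this ring must give up its stabilization on the way to a bicyclic product.

The step drawn here, read from left to right, is a hetero-Diels-Alder reaction of a diene with a heterodienophile.

What happens to the atoms? Partner A is `CO[c:9]1[cH:5][cH:7][cH:1]o1`, which bears C1, C5, C7 and C9, and partner B is `CCC[CH:4]=[O:6]`, which bears C4 and O6. C9 bears the methoxy group, C1 is the unsubstituted carbon beside the ring oxygen, and C4 and O6 are the carbonyl carbon and oxygen. Two bonds form, C9-C4 and C1-O6. C5-C7 rises to a double bond. C9-C5, C7-C1 and C4-O6 each drop to a single bond. The ring oxygen stays bonded to C9 and C1 on both sides of the arrow.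

How high should the climb be? The forecaster reasoned that the strong carbonyl pi bond must give way as well. It expected a barrier that pays for both losses, with an unactivated aliphatic aldehyde as the partner.

How should the two new bonds compare? The forecaster expected C9-C4 to run ahead of C1-O6. It reasoned that the ring oxygen would stabilize positive character at C1, and that negative character at O6 would be tolerable. It expected the carbon-carbon distance to come out shorter than the carbon-oxygen distance.

Where on the path should the saddle point lie? The forecaster pictured a step close to thermoneutral. It assumed that the ring would lose its stabilization gradually. It expected a late transition state with both new bonds well developed.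

Now the energies. Energies are given in electronic energy at ωB97M-V/def2-TZVP//B3LYP-D3(BJ)/def2-SVP in the gas phase and a barrier is counted from the separated molecules, unless something else is named. The calculation assigns the step a -0.7 kcal/mol reaction energy between the separate, relaxed molecules of the two sides, in electronic energy at ωB97M-V/def2-TZVP//B3LYP-D3(BJ)/def2-SVP in the gas phase.

Which pair of orbitals lies closer in energy? The gap from the HOMO of partner A to the LUMO of partner B at B3LYP-D3(BJ)/def2-SVP, 4.8 eV, is smaller than the gap from the HOMO of partner B to the LUMO of partner A at B3LYP-D3(BJ)/def2-SVP, 7.6 eV.

What does the climb cost each partner? The 30.6 kcal/mol of electronic energy to distort partner A, the 19.2 kcal/mol of electronic energy to distort partner B and the electronic interaction energy of -25.4 kcal/mol between them add up to the barrier of 24.4 kcal/mol in electronic energy above the separated molecules at B3LYP-D3(BJ)/def2-SVP in the gas phase.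

And the height itself? In the calculation the barrier comes to a 26.7 kcal/mol barrier above the separated molecules, in electronic energy at ωB97M-V/def2-TZVP//B3LYP-D3(BJ)/def2-SVP in the gas phase. The blind forecast of 29.0 kcal/mol for the barrier in electronic energy above the separated molecules at ωB97M-V/def2-TZVP//B3LYP-D3(BJ)/def2-SVP in the gas phase proved 2.3 kcal/mol too high.

What do the two new bonds look like at the saddle point? The optimised structure has a C9-C4 distance of 1.91 Å at the transition state, against a C9-C4 distance of 1.58 Å at the product end of the path. The blind forecast of 2.02 Å for C9-C4 at the transition state proved 0.11 Å too long, which counts as a hit.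

The bond from C1 to O6 shows a C1-O6 distance of 2.01 Å, against a C1-O6 distance of 1.45 Å at the product end of the path. The blind forecast of 2.20 Å for C1-O6 at the transition state proved 0.19 Å too long.

Bond orders are Wiberg bond orders in the IAO basis, at B3LYP-D3(BJ)/def2-SVP. How far has each bond come at the saddle point? The path runs in one stage. The new bonds show a C9-C4 bond order of 0.54 at the transition state and a C1-O6 bond order of 0.36. The ring bonds show a C5-C7 bond order of 1.60, a C9-C5 bond order of 1.17 and a C7-C1 bond order of 1.25. The carbonyl shows a C4-O6 bond order of 1.35. C9-C4 stands at 59% of its change in bond order, and C1-O6 stands at 40% of its change in bond order. The two forming bonds have made 50% of their change in bond order on average. The structure has a synchronicity of 0.81 at the transition state. The blind forecast that the transition state would be late does not hold: the transition state is central.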